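`C[C:1]1(C)[C:4](=O)[O:5][C@H:8]1C(F)(F)F>>C[C:1](C)=[CH:8]C(F)(F)F.O=[C:4]=[O:5]`

`C[C:1]1(C)[C:4](=O)[O:5][C@@H:8]1c1ccncc1>>C[C:1](C)=[CH:8]c1ccncc1.O=[C:4]=[O:5]`

Read from left to right, both reactions drawn here are of one class: each is a loss of carbon dioxide from a beta-lactone ([2+2] cycloreversion to an alkene).

Same in the trifluoromethyl member and the 4-pyridyl member: the starting molecule is a four-membered lactone ring with one ring oxygen and three ring carbons. Going round the ring, C1 carries two methyl groups and is bonded to C4. C4 is the carbonyl carbon, with its oxygen outside the ring, and it is bonded to the ring oxygen O5. O5 is bonded to C8, and C8 is bonded to C1 and carries one hydrogen. Two bonds break, in both reactions alike: C1-C4 and C8-O5. C1-C8 rises to a double bond, and O5-C4 rises to a double bond.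

The one changed group sits directly on C8, a reacting atom and one end of the breaking C8-O5 bond. In the trifluoromethyl member it is a carbon with three fluorines. In the 4-pyridyl member it is a pyridine ring, joined to C8 through the ring carbon opposite its nitrogen.

The products are carbon dioxide, made up of C4, O5 and the carbonyl oxygen, and an alkene. The alkene has two methyl groups on C1, and on C8 the hydrogen and the changed group.

Either member's barrier starts from the reactant at its lowest located minimum; a gap is called only where it is larger than 1.0 kcal/mol; each structure is the one optimised in the gas phase, with the solvent model added by a single-point calculation; all barriers here are electronic energies from one level, B3LYP-D3(BJ)/def2-SVP.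

In the gas phase the calculation gives 44.1 kcal/mol for the trifluoromethyl member and 39.3 kcal/mol for the 4-pyridyl member; the 4-pyridyl member's is the lower by 4.8 kcal/mol.

For the trifluoromethyl member the barrier in a conductor-like polarizable continuum model of acetonitrile is 43.6 kcal/mol, for the 4-pyridyl member it is 36.5 kcal/mol; the gap is 7.1 kcal/mol, and the lower barrier is the 4-pyridyl member's.

Between the gas phase and the conductor-like model of acetonitrile the two barriers move by -0.5 kcal/mol (the trifluoromethyl member) and -2.8 kcal/mol (the 4-pyridyl member); taken as the 4-pyridyl member's barrier less the trifluoromethyl member's, the gap is -4.8 kcal/mol in the gas phase and -7.1 kcal/mol in the conductor-like model of acetonitrile, a move of 2.3 kcal/mol.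

Taking the counted pairs of the class together, 196 pairs of 106 reactions, the same change of medium moves a barrier by 4.3 kcal/mol in the median and a pair's gap by 1.4 kcal/mol, sizes without sign; eight of ten gaps move by 3.1 kcal/mol or less; 151 of the pairs have a gap that is called in the gas phase: in the conductor-like model of acetonitrile the order is kept in 140 of these, turned round in none and too close to call in 11; this pair is one of those counted.

If a further pair of this class is in question, the gap in the gas phase stands for the gap in the conductor-like model of acetonitrile, give or take 3.1 kcal/mol in eight cases of ten; the barriers themselves move at least twice as far: 4.3 kcal/mol in the median against 1.4 kcal/mol; how true the continuum model is lies outside these numbers.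

The gap of this pair moves by 2.3 kcal/mol, which lies within the 3.1 kcal/mol that covers eight cases of ten; the pair's order holds: the 4-pyridyl member has the lower barrier in the gas phase and in the conductor-like model of acetonitrile.

How often such an estimate holds was counted on some computed cases of the class; for further cases it may hold less often.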